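Student: Which bonds have to be made and broken in `C[SiH:2](C)[O:3]/[CH:5]=[CH:6]\[CH:8]=[N:4]\c1ccc(Cl)cc1>>C[SiH:2](C)[N:4](c1ccc(Cl)cc1)/[CH:8]=[CH:6]\[CH:5]=[O:3]`?

Tutor: N4-Si2 has to be made, and O3-Si2 has to be broken. The step drawn here, read from left to right, is a 1,5-shift of a silyl group from oxygen to nitrogen.

Start on the left, with `C[SiH:2](C)[O:3]/[CH:5]=[CH:6]\[CH:8]=[N:4]\c1ccc(Cl)cc1`, a silyl ether of an enol that has an imine at the other end of its chain. The chain runs O3, C5, C6, C8, N4, five atoms in all, and the drawing puts double bonds at C6-C5 and N4-C8. Besides O3, Si2 carries two methyl groups and a hydrogen atom. Besides C8, N4 carries a phenyl ring with chlorine at the position para to N4.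

On the right stands `C[SiH:2](C)[N:4](/[CH:8]=[CH:6]\[CH:5]=[O:3])c1ccc(Cl)cc1`, an enamine with an aldehyde at the other end of the chain. Reactant and product are isomers, and no atom on either side carries a formal charge. O3 has two bonded neighbours in the reactant and one in the product, while N4 has two in the reactant and three in the product.

Along the chain, C5-O3 rises to a double bond and C6-C5 drops to a single bond. In the same step, C8-C6 rises to a double bond and N4-C8 drops to a single bond.

The drawing gives each double bond a geometry. At C6-C5 in the reactant, O3 and C8 stand cis. At N4-C8 in the reactant, the phenyl ring and C6 stand trans. At C8-C6 in the product, N4 and C5 stand cis.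

For both reaction energies the reactant side's energy is taken off the product side's: a difference between the reactant and the product, each at its lowest located minimum; in this class one molecule becomes another; a single level serves throughout, B3LYP-D3(BJ)/def2-SVP in the gas phase, for geometries and harmonic frequencies too; each species counts as an ideal gas at 1 atm, 298.15 K. A correction of +1.2 kcal/mol leads from this step's reaction energy of 2.2 kcal/mol in electronic energy to 3.4 kcal/mol in free energy. The number of molecules stays the same, so translation and nearly all rotation carry over: the entropy term alone comes to +0.9 kcal/mol; zero-point energy and thermal enthalpy make up the other +0.3 kcal/mol of the correction. Leaving the class aside and counting all 14,077 computed steps in which one molecule becomes another, none larger than 26 non-hydrogen atoms, the median of the corrections is 0.0 kcal/mol and four in five fall between -1.7 kcal/mol and +2.8 kcal/mol; without a class to go by, the estimate is the electronic reaction energy itself, give or take 2.8 kcal/mol. In this class by itself 66 steps are counted: a median correction of +1.4 kcal/mol, with four in five from +0.3 kcal/mol to +2.5 kcal/mol; the step told here stands inside that range. Knowing the class sharpens the estimate: add 1.4 kcal/mol to the electronic reaction energy of a further step to reach the one in free energy, margin 1.1 kcal/mol, as far as that range reaches from the median; the margins told here describe the correction's spread, not the reaction energy's accuracy. Here the rule by the count of molecules leaves 2.2 kcal/mol as it stands, and the calculation gives 3.4 kcal/mol: a gap of 1.2 kcal/mol, inside that rule's margin of 2.8 kcal/mol. The class's rule on this step: 2.2 kcal/mol plus 1.4 kcal/mol gives 3.6 kcal/mol, 0.2 kcal/mol from the computed 3.4 kcal/mol, inside the class's margin of 1.1 kcal/mol; of the two the class's rule lands nearer.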